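`C[CH:5]=[N+:9]=[N-:4].CC[C:6](C)=[CH2:2]`

Groups as drawn, reading each molecule on its own. C5 carries a methyl group and one hydrogen. It is double-bonded to N9, which is double-bonded in turn to the terminal N4, with a formal plus on N9 and a formal minus on N4. That molecule is diazoethane, `C[CH:5]=[N+:9]=[N-:4]`. The partner, `CC[C:6](C)=[CH2:2]`, is an alkene with both of its substituents on one carbon: C6 carries a methyl group and an ethyl group and has no hydrogen. Its double bond goes to C2, a methylene end with two hydrogens and no other group.

The whole change, with labels: `C[CH:5]=[N+:9]=[N-:4].CC[C:6](C)=[CH2:2]>>CC[C@@:6]1(C)[N:4]=[N:9][C@H:5](C)[CH2:2]1`. C5-C2 forms, joining the diazo carbon to the methylene end, and in the same step N4-C6 forms, joining the terminal nitrogen to the substituted carbon. C5-N9 drops to a single bond, and C2-C6 drops to a single bond. The nitrogen-nitrogen link is drawn double on both sides of the arrow.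

The product is `CC[C@@:6]1(C)[N:4]=[N:9][C@H:5](C)[CH2:2]1`, a neutral five-membered ring running C6, N4, N9, C5, C2 and back to C6. It holds two neighbouring nitrogens joined by a double bond, and three carbons. Now to where each group ends up. The methyl and ethyl groups both stay on C6, which is bonded to N4 and C2 and so has four carbon or nitrogen neighbours. The methyl group and the hydrogen stay on C5, which is bonded to N9 and C2. C2 keeps its two hydrogens and is the ring methylene between C5 and C6. Both C5 and C6 are stereocentres, and the product is drawn with a defined configuration at each.

For this reaction's class there is a card, counted over 55 reactions that we computed ourselves; as drawn, each is a 1,3-dipolar cycloaddition of a diazo compound to an alkene, and each has a path that joins its two ends; all of them are computed here along the path that bonds the substituted carbon of the alkene to the nitrogen end of the dipole, pair a diazo compound with a 1,1-disubstituted alkene, and vary in the group on the diazo carbon and in the second group on the carbon that bears a methyl group. The level is ωB97M-V/def2-TZVP//B3LYP-D3(BJ)/def2-SVP in the gas phase, the energies are electronic, and a barrier counts from the separated molecules. From 11.4 kcal/mol to 22.4 kcal/mol run the middle eight tenths of the card's barriers; the median of all is 16.9 kcal/mol. As an estimate for a member left out, the median of the others has a mean absolute error of 3.8 kcal/mol; for 31% of the members it lies within two kcal/mol. Left out in its turn, this reaction is given 16.9 kcal/mol. Calculated, the barrier is 15.7 kcal/mol. That lies inside the span of the card's middle eight tenths. The estimate came out 1.2 kcal/mol too high, a miss smaller than the card's mean error of 3.8 kcal/mol. At the saddle point, for C5-C2 eight of ten of the card's reactions have 2.11 Å to 2.24 Å, the card estimates 2.19 Å, and the calculation gives 2.25 Å; for N4-C6 eight of ten of the card's reactions have 2.21 Å to 2.47 Å, the card estimates 2.33 Å, and the calculation gives 2.32 Å. By how far its bonds have changed, this is an early transition state.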